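The forecaster could see the structures, the bonds that change, the level, the medium and the question asked. It could see no number of the calculation, neither an energy nor a length nor a charge.

The step as drawn is `CO/[CH:3]=[CH:5]/[CH:4]=[CH:9]/C.FC(F)[CH:6]=[O:1]>>CO[C@H:3]1[CH:5]=[CH:4][C@@H:9](C)[C@H:6](C(F)F)[O:1]1`. The step drawn here, read from left to right, is a hetero-Diels-Alder reaction of a diene with a heterodienophile. Partner A is `C/[CH:9]=[CH:4]/[CH:5]=[CH:3]/OC`, which bears C3, C4, C5 and C9, and partner B is `[O:1]=[CH:6]C(F)F`, which bears O1 and C6.

What can be read off the drawing? Partner A is a chain of four carbons in the sequence C3, C5, C4, C9, with double bonds drawn at C5-C3 and C9-C4. A methoxy group stands on C3 and a methyl group on C9. Partner B is an aldehyde whose carbonyl carbon C6 bears the difluoromethyl group and whose oxygen is O1. Two bonds form, C9-C6 and C3-O1, and they close a six-membered ring of C3, C5, C4, C9, C6 and O1. In the product C4-C5 rises to a double bond, while C5-C3, C9-C4 and C6-O1 each drop to a single bond.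

What would the structures say about the new bonds? The forecaster reasoned that the methoxy group would push electron density along the chain and make C9 the most nucleophilic carbon of partner A. It thought that the difluoromethyl group would withdraw density and make C6 strongly electrophilic. It expected O1 to stay a poor partner until charge had been transferred. From these roles the forecaster inferred that C9-C6 should lead and C3-O1 should lag. At the transition state C9-C6 should already stand at the distance of a forming single bond. C3-O1 should still be a long contact, with O1 only beginning to engage C3.

What of the barrier and the look of the transition state? The forecaster reasoned that the height of the barrier should depend on a highly activated aldehyde meeting an electron-rich diene in a thermal reaction without a catalyst. The forecaster concluded that the transition state should be early since one bond would be far from formed and the ring only partly closed.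

How does the path run in the calculation? The path runs in one stage. At its saddle point the reacting atoms form a ring of six atoms, and the arrangement is exo.

How close do the reacting atoms stand there? The optimised structure has C9-C6 measuring 2.05 Å at the transition state. The forecast of 2.05 Å for C9-C6 turned out exactly right, which counts as a hit. The second new bond appears with C3-O1 measuring 2.13 Å. The forecast of 2.60 Å for C3-O1 turned out 0.47 Å too long. The ring of the product has C9-C6 measuring 1.54 Å at the product end of the path and C3-O1 measuring 1.42 Å.

Now the energies. Energies are given in electronic energy at ωB97X-D/def2-TZVP//B3LYP-D3(BJ)/def2-SVP in the gas phase and a barrier is counted from the separated molecules, unless something else is named. The separate partners come with their frontier orbitals. Partner A has the HOMO of partner A at -5.5 eV at B3LYP-D3(BJ)/def2-SVP and the LUMO of partner A at -0.3 eV at B3LYP-D3(BJ)/def2-SVP. Partner B has the HOMO of partner B at -7.9 eV at B3LYP-D3(BJ)/def2-SVP and the LUMO of partner B at -1.9 eV at B3LYP-D3(BJ)/def2-SVP. The gap from the HOMO of partner B to the LUMO of partner A at B3LYP-D3(BJ)/def2-SVP, 7.6 eV, is larger than the gap from the HOMO of partner A to the LUMO of partner B at B3LYP-D3(BJ)/def2-SVP, 3.6 eV.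

What does it cost to reach the shape of the saddle point? Partner A needs 25.1 kcal/mol of electronic energy to distort partner A into its transition-state shape at B3LYP-D3(BJ)/def2-SVP in the gas phase. Partner B needs 17.1 kcal/mol of electronic energy to distort partner B into its transition-state shape at B3LYP-D3(BJ)/def2-SVP in the gas phase. Against these costs stands an electronic interaction energy of -34.0 kcal/mol between the two distorted partners at the transition state at B3LYP-D3(BJ)/def2-SVP in the gas phase.

How high is the climb? One figure for it is an 8.1 kcal/mol barrier at B3LYP-D3(BJ)/def2-SVP in the gas phase, in electronic energy, above the separated molecules. A second figure from the calculation is a 17.1 kcal/mol barrier at ωB97X-D/def2-TZVP//B3LYP-D3(BJ)/def2-SVP in the gas phase, in electronic energy, above the separated molecules. The blind forecast of 18.0 kcal/mol for the barrier in electronic energy above the separated molecules at ωB97X-D/def2-TZVP//B3LYP-D3(BJ)/def2-SVP in the gas phase turned out 0.9 kcal/mol too high, which counts as a hit. Past the saddle point the path runs on to the ring, with a -32.7 kcal/mol reaction energy at ωB97X-D/def2-TZVP//B3LYP-D3(BJ)/def2-SVP in the gas phase, in electronic energy, between the separate, relaxed molecules of the two sides.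

Next come the charges. The bond orders are of Wiberg's kind, in the IAO basis and the charges are IAO charges, at B3LYP-D3(BJ)/def2-SVP. Partner A has given up 0.33 e of charge at the transition state, and partner B has taken up 0.33 e of charge at the transition state. Partner B starts with O1 with a charge of -0.34 e at the reactant end of the path and C6 with a charge of 0.23 e. At the saddle point it has O1 with a charge of -0.49 e at the transition state and C6 with a charge of 0.11 e. Partner A starts with C3 with a charge of 0.09 e at the reactant end of the path and C9 with a charge of -0.15 e. At the saddle point it has C3 with a charge of 0.20 e at the transition state and C9 with a charge of -0.15 e.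

How far have the bonds come? The new bonds stand at a C9-C6 bond order of 0.47 and a C3-O1 bond order of 0.25. Along the chain the calculation has a C4-C5 bond order of 1.46, a C9-C4 bond order of 1.36 and a C5-C3 bond order of 1.35. The carbonyl unit has a C6-O1 bond order of 1.44. C9-C6 is further along than C3-O1 at the transition state. C9-C6 has made 47% of its change in bond order at the transition state, and C3-O1 has made 26% of its change in bond order. The two forming bonds have made 37% of their change in bond order on average. The blind forecast that the transition state would be early holds: the saddle point is early.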